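Which bonds have to be made and which broken in `C/[C:9](=[N:6]\C1CC1)[N-:3][N+:8]#[C:4]c1ccc(Br)cc1>>C[c:9]1[n:6](C2CC2)[c:4](-c2ccc(Br)cc2)[n:8][n:3]1`?

The step drawn here, read from left to right, is a ring closure of an N-imidoyl nitrile imine to a 4H-1,2,4-triazole.

C4-N6 is the one new bond, and no bond between the labelled atoms is drawn as breaking. The bonds N3-C9, C4-N8 and C9-N6 stay in place and change their drawn order.

What stands at the reacting atoms in the reactant? The labelled atoms form an open chain of five, running N6, C9, N3, N8, C4, with N6 and C4 as its two ends. C4 carries the para-bromophenyl group and is triple-bonded to N8, which bears the formal positive charge. N8 is bonded to N3, which bears the formal negative charge. N3 is bonded to C9, and C9 carries the methyl group and a double bond to N6. N6 carries the cyclopropyl group.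

How does the drawn order of each remaining bond change? C4-N8, a triple bond in the reactant, drops to a double bond. C9-N6 drops to a single bond. N3-C9 rises to a double bond.

What is new in the product `C[c:9]1[n:3][n:8][c:4](-c2ccc(Br)cc2)[n:6]1C1CC1`? C4-N6 closes a five-membered ring that holds all five labelled atoms. N6 now bears three single bonds, to C4, to C9 and to the cyclopropyl group. The formal charges on N3 and N8 are gone.

The two barriers are taken from the reactant at its lowest located minimum; one level serves throughout, B3LYP-D3(BJ)/def2-SVP, for geometries and harmonic frequencies too; free energies are for an ideal gas at 1 atm, 298.15 K; in this class one molecule passes through the saddle point. To reach a free energy of activation the electronic barrier is corrected for zero-point energy, for thermal enthalpy and, through minus the temperature times its change, for entropy. +0.1 kcal/mol: that is the correction of this step, whose barrier is 5.0 kcal/mol in electronic energy and 5.1 kcal/mol in free energy. +1.0 kcal/mol is the entropy term by itself: translation and nearly all rotation of the single molecule carry through to the saddle point unchanged. Among 65 steps of this class the correction runs from 0.0 kcal/mol to +1.2 kcal/mol in four cases of five, with +0.6 kcal/mol as its median; the step told here lies inside that range. With 0.6 kcal/mol added, the electronic barrier met the barrier in free energy within 0.6 kcal/mol in at least four of five counted steps; the same serves for a further step of the class. Checked on this step itself: 5.6 kcal/mol from the rule, 5.1 kcal/mol from the calculation, a distance of 0.5 kcal/mol, inside the margin.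

How often such an estimate holds was counted on some computed cases of the class; for further cases it may hold less often.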